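We start at the reactant end of the path, with the two molecules as they are drawn on the board: `CC[C:4]#[N+:6][N-:8]C.FC(F)[C:9]#[CH:7]>>CC[c:4]1[n:6][n:8](C)[c:9](C(F)F)[cH:7]1`. The step drawn here, read from left to right, is a 1,3-dipolar cycloaddition of a nitrile imine to an alkyne.

Let us go through the left-hand side atom by atom. In the molecule on the left, an ethyl group stands on C4, and C4 is drawn with a triple bond to N6. N6 carries the formal positive charge. N8, the next atom along the chain, carries the formal negative charge and a methyl group. In the molecule to its right, the two alkyne carbons are C7, which bears a hydrogen, and C9, which bears the difluoromethyl group.

Now we read across the arrow. C4-C7 forms, and N8-C9 forms: those are the two new bonds. The molecule on the left offers C4 and N8 for them, and the alkyne offers C7 and C9. The ring on the right, `CC[c:4]1[cH:7][c:9](C(F)F)[n:8](C)[n:6]1`, has five atoms. On that ring the ethyl group is still on C4, the methyl group on N8 and the difluoromethyl group on C9, C7 keeps its hydrogen, and N6 stands between C4 and N8.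

We have three matters to carry along the path: where its transition state lies, how high that point stands, and how far the new bonds have come there. A word on how we read the energies: unless the sentence names something else, read every energy as electronic energy at B3LYP-D3(BJ)/def2-SVP in the gas phase and every barrier as measured from the complex of the two partners. And for the bonds, bond orders are Wiberg bond orders in the IAO basis.

The atoms to watch along the path are C4 with C7 and N8 with C9. 1% into the stretch of the path in which the bonds change, the electronic energy at B3LYP-D3(BJ)/def2-SVP in the gas phase stands at 4.5 kcal/mol above the complex of the two partners; C4-C7 is 2.59 Å long (bond order 0.09), N8-C9 is 2.64 Å long (0.07).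

Where does the transition state lie? The transition state comes at 18% of the stretch of the path in which the bonds change.

How high is the barrier there? The calculation finds a barrier that comes to 6.0 kcal/mol above the complex of the two partners, in electronic energy at B3LYP-D3(BJ)/def2-SVP in the gas phase. Beside it stands a barrier that comes to 8.0 kcal/mol above the complex of the two partners, in electronic energy at ωB97M-V/def2-TZVP//B3LYP-D3(BJ)/def2-SVP in the gas phase.

How far have the two forming bonds come at the transition state? At the transition state the two forming bonds stand, on average, at 14% of their change in bond order; under 40% counts as early and over 60% as late, so it is early; the per cent of the stretch measures something else, the place on the way. Along the path the bonds change in one stage.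

Now we return to the pairs C4 with C7 and N8 with C9. 48% into the stretch of the path in which the bonds change, the electronic energy at B3LYP-D3(BJ)/def2-SVP in the gas phase stands at 10.1 kcal/mol below the complex of the two partners; C4-C7 is 1.87 Å long (bond order 0.73), N8-C9 is 2.18 Å long (0.51).

At 48% of that stretch the path is not yet at its end: the energy there lies 98.4 kcal/mol above the minimum at the product end of the path. The calculation gives a -108.5 kcal/mol reaction energy between the minima at the two ends of the path, in electronic energy at B3LYP-D3(BJ)/def2-SVP in the gas phase.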